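`[O:6]=[C:3]([CH2:2]N1C(/C(=C/c2nc3c(cccc3)n2C(C)C)SC1=O)=O)[N:4]1[CH2:1][C@@H](C)O[C@@H](C)[CH2:5]1`

Look first at the amide at the end of the side chain, where carbonyl carbon C3 meets N4, the nitrogen of the dimethylmorpholine ring.

`[O:6]=[C:3]([CH2:2]N1C(/C(=C/c2nc3c(cccc3)n2C(C)C)SC1=O)=O)[N:4]1[CH2:1][C@@H](C)O[C@@H](C)[CH2:5]1`

What happens here is a turn around the carbon-nitrogen bond of a tertiary amide. O6 sits on C3, the ring methylenes C1 and C5 flank N4, and methylene C2 ties C3 to the imide nitrogen of the five-membered ring. Both energies and geometries rest on a neural network potential, OrbMol v2.

The forecaster reasoned that C3-N4 owed its partial double bond to the nitrogen lone pair feeding the carbonyl, and that turning the axis would break that donation. At the saddle the forecaster pictured the lone pair lying roughly in the carbonyl plane, the nitrogen pyramidalised and the bond stretched toward a plain single bond. The forecaster judged that the ring oxygen would make N4 a slightly poorer donor, while the imide nitrogen on C2 would leave the carbonyl hungrier for electrons, and that the two effects would nearly cancel. The ring methyls were placed beyond C1 and C5, probably equatorial and adding little strain, and the crowding between the ring methylenes and C2 was judged modest and partly relieved on twisting. As C1 and C5 were mirror-related, start and end were taken to be almost equal in energy. With nothing around the gas-phase molecule to favour the polar form, the forecaster held the barrier down and chose the lower of the two saddles, with the lone pair pointing away from the carbonyl oxygen.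

Gas-phase electronic energy is meant, counted from the starting minimum, save where noted. The turn about C3-N4 climbs to a saddle point 14.2 kcal/mol above the start in electronic energy, and the same crossing carries a free energy barrier of 14.0 kcal/mol at 298 K (low modes after Grimme). The path was traced from a single starting conformer. The forecast of 15.0 kcal/mol for the barrier in electronic energy turned out 0.8 kcal/mol too high. The end minus the start is 0.1 kcal/mol in electronic energy, too little to call one the lower. The free energy of the step at 298 K comes to 0.1 kcal/mol. The potential imitates ωB97M-V/def2-TZVPD.

Now follow the ring methylenes. C1 and C5 trade places: C1 is on the side of O6 in the first minimum, C5 in the second minimum. The torsion O6-C3-N4-C5 is about 175° in the first minimum, 61° at the saddle point and about -5° in the second minimum. The torsion O6-C3-N4-C1 is about 5° in the first minimum, -61° in the transition structure and about -175° in the second minimum. At the saddle point C1 and C5 straddle the carbonyl plane and lean toward O6.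

Then read the bonds. C3-N4 comes to 1.43 Å in the transition state, against 1.36 Å in the first minimum and 1.36 Å in the second minimum. The guess of 1.44 Å for the axis at the transition state proved 0.01 Å too long. In the first minimum the sum of the three bond angles at N4 is 360°, at the saddle point about 330°, in the second minimum 359°. C3-O6 moves from 1.22 Å in the first minimum to 1.20 Å at the saddle point and to 1.22 Å in the second minimum. C3-C2 runs from 1.53 Å through 1.51 Å in the transition structure to 1.53 Å. Just one of the two ways over the top was followed.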